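The ring in which the bonds change holds six atoms, and the reaction as drawn for the fluoro member shows them: `F/[CH:3]=[CH:2]/[CH:4]=[CH2:1].COC(OC)[CH:5]=[O:7]>>COC(OC)[C@@H:5]1[CH2:1][CH:4]=[CH:2][C@@H:3](F)[O:7]1`. Read around that ring, they are C1, C4, C2 and C3 of the diene, then O7 and C5 of the aldehyde. C1-C5 forms at one end of the diene and C3-O7 forms at the other. C4-C2 rises to a double bond, while C1-C4, C2-C3 and C5-O7 each drop to a single bond.

What is changed, and where does it sit? The aldehyde `COC(C=O)OC` stays the same. The fluoro diene `[CH2:1]=[CH:4]/[CH:2]=[CH:3]/F` gives way to the methylthio diene `[CH2:1]=[CH:4]/[CH:2]=[CH:3]/SC`, and the new group stands on C3, an atom that gains a bond in this step. What does this one change do to the barrier? What does it do at C3 and to the two new bonds?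

The barrier comes first. Here the level is ωB97M-V/def2-TZVP//B3LYP-D3(BJ)/def2-SVP in the gas phase, energies are told in electronic energy and a barrier is measured from the separated molecules, save where something else is named. In the calculation, from the methylthio member to the fluoro member the barrier in electronic energy above the separated molecules at ωB97M-V/def2-TZVP//B3LYP-D3(BJ)/def2-SVP in the gas phase goes up by 1.8 kcal/mol, from 16.0 kcal/mol to 17.8 kcal/mol.

Next come the two transition states, and with them a question of progress. Bond orders are Wiberg bond orders in the IAO basis and charges are IAO charges, at B3LYP-D3(BJ)/def2-SVP. Which of the two new bonds has come further in each member? At the transition state of the fluoro member, C1-C5 is further along than C3-O7, and C1-C5 is further along than C3-O7 at the transition state of the methylthio member.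

How evenly do the two bonds change? The synchronicity at the transition state of the methylthio member, 0.67, is smaller than that at the transition state of the fluoro member, 0.78.

Where on the path do these structures stand? The transition state is early in both members.

What of the average progress of the new bonds, and of the carbon atoms C1 and C5? The two members are about the same in the mean share of their change in bond order that the two forming bonds have made, the charge on C1 and the charge on C5, all at the transition state.

What charge sits on the atom that carries the change? The charge on C3 at the transition state of the methylthio member, -0.13 e, is more negative than that at the transition state of the fluoro member, 0.29 e. O7, the atom that C3 is reaching for, comes next: the optimised structures have a charge of -0.49 e on O7 at the transition state of the methylthio member beside a charge of -0.47 e on O7 at the transition state of the fluoro member.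

Where does the step end? With the ring closed, the reaction energy in electronic energy between the separate, relaxed molecules of the two sides at ωB97M-V/def2-TZVP//B3LYP-D3(BJ)/def2-SVP in the gas phase for the methylthio member, -33.8 kcal/mol, is higher than that for the fluoro member, -40.4 kcal/mol.

What of the barriers at the level used for the geometries? There, the barrier in electronic energy above the separated molecules at B3LYP-D3(BJ)/def2-SVP in the gas phase for the fluoro member, 11.5 kcal/mol, is higher than that for the methylthio member, 9.4 kcal/mol.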